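`CC(=O)[C:9](=[O:5])[CH2:3][Si:4](C)(C)C`

Notes to self: read the drawing first. C3 is a methylene carbon bonded to Si4, and Si4 carries three methyl groups. C3 is also bonded to the carbonyl carbon C9, whose oxygen is O5. The other neighbour of C9 is an acetyl group, so two carbonyl groups sit side by side. The reaction as drawn: `CC(=O)[C:9](=[O:5])[CH2:3][Si:4](C)(C)C>>CC(=O)[C:9]([O:5][Si:4](C)(C)C)=[CH2:3]`.

As drawn, from left to right, this step is a 1,3-shift of a silyl group from carbon to oxygen.

Reading the two sides, Si4-O5 forms and Si4-C3 breaks. In the drawing C3-C9 rises to a double bond and C9-O5 drops to a single bond. On the right, C3 is a terminal methylene carbon and O5 links C9 to Si4.

What would one guess from the structures alone? One would expect a single transition state with silicon partly bonded to both C3 and O5. The forecaster pictured no intermediate and no shoulder, so the path should run in one stage. The forecaster reasoned that silicon would expand its coordination readily, so Si4-O5 should run ahead of Si4-C3 along the path. The transition state should lie roughly midway in geometry and be best called central. The forecaster argued that the silicon-carbon bond would have to weaken, and it reasoned, mistakenly, that the acetyl group would help by taking up carbanion-like character at C3 (such charge can spread onto O5, but not into the cross-conjugated acetyl group). The forecaster judged the barrier by weighing these two effects.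

Now the path, starting from the reactant end. What follows is electronic energy at B3LYP-D3(BJ)/def2-SVP in the gas phase wherever nothing else is named, with each barrier counted from the minimum at the reactant end of the path. The bond orders are of Wiberg's kind, in the IAO basis and the charges are IAO charges.

For Si4 and its two neighbours O5 and C3, at 4% of the stretch of the path in which the bonds change the electronic energy at B3LYP-D3(BJ)/def2-SVP in the gas phase is 18.5 kcal/mol above the minimum at the reactant end of the path, with Si4-O5 at 2.44 Å (bond order 0.09), Si4-C3 at 1.97 Å (0.76).

Where does the transition state lie? The transition state lies at 48% of the stretch of the path in which the bonds change. The blind forecast that the transition state would be central holds: judged by how far the bond changes have come at the transition state, 52% on average (under 40% early, over 60% late), the transition state is central; the per cent of the stretch says where it lies on the way, which is another measure.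

How high is the climb? The calculation arrives at a barrier of 33.9 kcal/mol in electronic energy above the minimum at the reactant end of the path at ωB97M-V/def2-TZVP//B3LYP-D3(BJ)/def2-SVP in the gas phase. The path's own profile has a barrier of 37.2 kcal/mol in electronic energy above the minimum at the reactant end of the path at B3LYP-D3(BJ)/def2-SVP in the gas phase. The blind forecast of 28.0 kcal/mol for the barrier in electronic energy above the minimum at the reactant end of the path at B3LYP-D3(BJ)/def2-SVP in the gas phase lies 9.2 kcal/mol under the calculated value.

Turning to the sequence, the blind forecast that Si4-O5 would change before Si4-C3 along the path stays open: the calculation does not settle it. The forecast that the path would run in one stage holds: the path runs in one stage.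

Look once more at Si4 with O5 and C3 on the far side of the saddle point: at 75% of the stretch of the path in which the bonds change the electronic energy at B3LYP-D3(BJ)/def2-SVP in the gas phase is 27.0 kcal/mol above the minimum at the reactant end of the path, with Si4-O5 at 1.86 Å (bond order 0.58), Si4-C3 at 2.57 Å (0.09).

At 75% of that stretch the path is not yet at its end: the energy there lies 36.8 kcal/mol above the minimum at the product end of the path. For the full path, the calculation gives a reaction energy in electronic energy between the minima at the two ends of the path at B3LYP-D3(BJ)/def2-SVP in the gas phase that comes to -9.8 kcal/mol.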